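`Fc1c(F)c(F)c([C:5]2=[CH:3][CH2:7][CH2:4]2)c(F)c1F>>Fc1c(F)c(F)c([C:5]([CH:3]=[CH2:7])=[CH2:4])c(F)c1F`

`N#Cc1cccc([C:5]2=[CH:3][CH2:7][CH2:4]2)c1>>N#Cc1cccc([C:5]([CH:3]=[CH2:7])=[CH2:4])c1`

Each of the two reactions drawn here, read from left to right, is an electrocyclic ring opening of a cyclobutene.

The core stays the same in both reactions: a four-membered carbon ring with one double bond and an aryl group on one of the two double-bonded carbons. Reading round the ring, C5 bears the aryl group and is double-bonded to C3. C3 carries one hydrogen and is joined to C7. C7 is a methylene joined to C4, and C4 is a methylene bonded to C5.

In the pentafluorophenyl member and the 3-cyanophenyl member alike, C7-C4 breaks. It is the one bond that breaks, and no new bond joins atoms that were apart. C7-C3 rises to a double bond, C5-C4 rises to a double bond, and C3-C5 drops to a single bond.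

The one group that changes is the aryl ring on C5. The pentafluorophenyl member has a fluorine on each of the five free positions of that benzene ring. The 3-cyanophenyl member has a cyano group at the meta position, counted from the ring carbon bonded to C5, and hydrogens on the other four free positions. In both members the aryl group sits directly on C5, an atom next to C4, which is one end of the bond that breaks. The fluorines and the cyano group stand out on the benzene ring, beyond the carbon bonded to C5.

The products are open-chain dienes, with C4 and C7 as the two methylene ends and the aryl group on the inner carbon C5.

The geometries come from B3LYP-D3(BJ)/def2-SVP for both levels; a barrier means, for both members, the height above the reactant at its lowest located minimum; all barriers here are electronic energies in the gas phase; no lower barrier is named where the two lie within 1.0 kcal/mol. For the pentafluorophenyl member the barrier at B3LYP-D3(BJ)/def2-SVP is 36.9 kcal/mol, for the 3-cyanophenyl member it is 35.4 kcal/mol: the two lie 1.5 kcal/mol apart, and the 3-cyanophenyl member has the lower barrier. At ωB97M-V/def2-TZVP one finds a barrier of 38.7 kcal/mol for the pentafluorophenyl member and of 37.1 kcal/mol for the 3-cyanophenyl member; the 3-cyanophenyl member's is the lower by 1.6 kcal/mol. Between B3LYP-D3(BJ)/def2-SVP and ωB97M-V/def2-TZVP the two barriers move by +1.8 kcal/mol (the pentafluorophenyl member) and +1.7 kcal/mol (the 3-cyanophenyl member); the gap, the 3-cyanophenyl member's barrier less the pentafluorophenyl member's, goes from -1.5 kcal/mol to -1.6 kcal/mol: a move of 0.1 kcal/mol. Taking the counted pairs of the class together, 177 pairs of 120 reactions, the same change of level moves a barrier by 2.3 kcal/mol in the median and a pair's gap by 0.3 kcal/mol, sizes without sign; eight of ten gaps move by 1.1 kcal/mol or less; of the 110 pairs whose gap is called at B3LYP-D3(BJ)/def2-SVP, the order at ωB97M-V/def2-TZVP is the same in 99, the reverse in none and too close to call in 11; the count takes in this pair too. Where a further pair of the class comes in, take the gap at B3LYP-D3(BJ)/def2-SVP as the estimate of the gap at ωB97M-V/def2-TZVP, usually to within 1.1 kcal/mol; a barrier by itself moves by 2.3 kcal/mol in the median, at least twice as far as a gap (0.3 kcal/mol); how true either level is lies outside these numbers. With 0.1 kcal/mol, the move of this pair's gap lies within the allowance of 1.1 kcal/mol; the pair's order holds: the 3-cyanophenyl member has the lower barrier at B3LYP-D3(BJ)/def2-SVP and at ωB97M-V/def2-TZVP.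

How often such an estimate holds was counted on some computed cases of the class; for further cases it may hold less often.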